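In `O=[C:9]=[CH:2][CH:6](OO)[OH:7]>>O=[C:9]([OH:7])/[CH:2]=[CH:6]\OO`, C9-O7 has to be made and C6-O7 broken: what kind of step is this, and what barrier does it carry? Sorted by what happens to the bonds, this step stands with steps that start from one molecule, from two public data sets, recomputed alike, in which likewise a carbon-oxygen bond forms, a carbon-oxygen bond breaks, a carbon-carbon single bond becomes a double bond and a carbon-carbon double bond becomes a single bond. The sorting looks at the changing bonds and at which of them share an atom, at nothing beyond in the molecule; the members hold up to 10 non-hydrogen atoms.

The reactant is an open-chain molecule of three carbons with a ketene end. C9 is the central carbon of that ketene unit, with one double bond to its terminal oxygen and another to C2. C2 bears one hydrogen and a single bond to C6. C6 is a saturated carbon that bears one hydrogen, a hydroperoxy group and the hydroxyl oxygen O7, which carries its own hydrogen. The hydroxyl group changes place: C9-O7 forms and C6-O7 breaks, taking O7 from C6 to C9. Along the carbon chain, C9-C2 drops to a single bond and C6-C2 rises to a double bond. At the saddle point the reacting atoms C9, C2, C6 and O7 form a ring of four atoms. The product is an open-chain carboxylic acid: C9 now bears the hydroxyl oxygen O7 beside its carbonyl oxygen, and the new double bond between C2 and C6 has the acid group and the hydroperoxy group drawn cis across it.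

Barriers from the minimum at the reactant end of the path, in electronic energy, in the gas phase, on geometries optimised at B3LYP-D3(BJ)/def2-SVP. 45.1 kcal/mol at M06-2X/def2-TZVP, 41.2 kcal/mol at ωB97M-V/def2-TZVP: this step's barrier moves by -3.9 kcal/mol between the two. In its class, 302 steps computed alike, the same change comes to -3.6 kcal/mol in the median and to between -4.7 kcal/mol and -2.9 kcal/mol in eight of ten: this step lies inside that span. An estimate for a next step of the class computed alike: its barrier at M06-2X/def2-TZVP and the class's median on top, 1.1 kcal/mol either way, for the barrier at ωB97M-V/def2-TZVP; eight of ten or more of the counted steps bear that out. Taken as it is, this step's barrier at M06-2X/def2-TZVP misses the one at ωB97M-V/def2-TZVP by 3.9 kcal/mol; with the median added it reads 41.5 kcal/mol and misses by 0.3 kcal/mol: within the allowance. This step belongs to the 302 steps counted.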